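`COc1cccc([C:5](=[O:1])/[CH:2]=[CH:7]\[O:6][SiH3:8])c1`

The silyl group sits on O6, which is bonded to C7. C7 carries one hydrogen and is joined by a double bond to C2, which also carries one hydrogen. C2 is bonded to C5, and C5 holds the carbonyl oxygen O1 and a benzene ring with a methoxy group on it, meta to the chain. The step as drawn is `COc1cccc([C:5](=[O:1])/[CH:2]=[CH:7]\[O:6][SiH3:8])c1>>COc1cccc(/[C:5]([O:1][SiH3:8])=[CH:2]/[CH:7]=[O:6])c1`.

What has to change between the two sides? The silyl group moves from O6 to O1: O1-Si8 forms and O6-Si8 breaks. The chain has to reorganise as well. C5-C2 rises to a double bond and C7-O6 rises to a double bond, while O1-C5 drops to a single bond and C2-C7 drops to a single bond. The ring with its methoxy group stays on C5 on both sides.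

The step drawn here, read from left to right, is a 1,5-shift of a silyl group between the two oxygens of a silyl enol ether of a 1,3-dicarbonyl compound.

How high is the saddle point between these two structures? That question needs an energy, and a convention for it. Unless something else is named, an energy here is an electronic energy at ωB97M-V/def2-TZVP on geometries from B3LYP-D3(BJ)/def2-SVP in the gas phase, and a barrier is counted from the reactant at its lowest located minimum. On that footing, the step meets a 5.6 kcal/mol barrier in electronic energy above the reactant at its lowest located minimum at ωB97M-V/def2-TZVP//B3LYP-D3(BJ)/def2-SVP in the gas phase.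

From where else can the count begin? The path itself offers a starting point, and from it the step has a 5.6 kcal/mol barrier in electronic energy above the minimum at the reactant end of the path at ωB97M-V/def2-TZVP//B3LYP-D3(BJ)/def2-SVP in the gas phase.

What becomes of the barrier when the geometries stay and the level changes? On the geometries optimised at B3LYP-D3(BJ)/def2-SVP, the saddle point's and those of the minima on both sides, the barrier in electronic energy above the reactant at its lowest located minimum in the gas phase comes to 5.3 kcal/mol at B3LYP-D3(BJ)/def2-SVP, 4.5 kcal/mol at B3LYP-D3(BJ)/6-31G(d), 4.3 kcal/mol at PBE0-D3(BJ)/def2-TZVP, 7.0 kcal/mol at ωB97X-D/6-311+G(d,p) and 5.6 kcal/mol at ωB97M-V/def2-TZVP.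

How far does a change of level move it away from the level of the geometries? For one change, in electronic energy in the gas phase, the change from B3LYP-D3(BJ)/def2-SVP to B3LYP-D3(BJ)/6-31G(d)//B3LYP-D3(BJ)/def2-SVP moves the barrier, counted from the reactant at its lowest located minimum, by 0.8 kcal/mol, which counts as about the same. For another, in electronic energy in the gas phase, the change from B3LYP-D3(BJ)/def2-SVP to ωB97X-D/6-311+G(d,p)//B3LYP-D3(BJ)/def2-SVP raises the barrier, counted from the reactant at its lowest located minimum, by 1.7 kcal/mol.

Where does the step lead, once the silyl group is on O1? The step has a reaction energy of 1.2 kcal/mol in electronic energy between the minima at the two ends of the path at ωB97M-V/def2-TZVP//B3LYP-D3(BJ)/def2-SVP in the gas phase. It also has a reaction energy of 0.9 kcal/mol in electronic energy between the minima at the two ends of the path at B3LYP-D3(BJ)/def2-SVP in the gas phase.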